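`C/[N:1]=[N+:2](\C)[N-:8]C.C1C[CH:3]=[CH:4]O1`

Start with the ring of five atoms in which the bonds change: N1, N2 and N8 of the azimine, C3 and C4 of the alkene. You see them here in the reaction as drawn: `C/[N:1]=[N+:2](\C)[N-:8]C.C1C[CH:3]=[CH:4]O1>>C[N:1]1[N:2](C)[N:8](C)[C@H:4]2OCC[C@@H:3]12`. The step drawn here, read from left to right, is a 1,3-dipolar cycloaddition of an azimine to an alkene.

Read the left side with me. In the azimine `C/[N:1]=[N+:2](\C)[N-:8]C`, the three nitrogens form a chain with N2 in the middle. N1 is joined to N2 by a double bond, and N2 is joined to N8 by a single bond. Each of the three nitrogens carries a methyl group. The formal charges are plus on N2 and minus on N8. The partner `[CH:3]1=[CH:4]OCC1` is a ring that holds one oxygen atom and one carbon-carbon double bond, C3-C4. You will find C4 bonded to the ring oxygen, while C3 is bonded to a methylene group of the ring.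

Now take the right side. N1 is bonded to C3 and N8 to C4, so a new ring closes, and it shares C3-C4 with the oxygen ring. Two bonds form, N1-C3 and N8-C4. N1-N2 drops to a single bond, and C3-C4 drops to a single bond. The three nitrogens remain a chain, now inside the new ring, and the drawn product carries no formal charge. The transition state in the calculation is endo: the rest of the alkene's ring, the ring that holds C3 and C4, points to the side of the dipole's middle atom, N2.

Now walk along the path from the reactant end. Unless the sentence names something else, read every energy as electronic energy at B3LYP-D3(BJ)/def2-SVP in the gas phase and every barrier as measured from the complex of the two partners. Also, by bond order is meant the Wiberg bond order in the IAO basis.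

How far apart do N1 and C3 stand, and N8 and C4, near the start of the stretch in which the bonds change? The point at 4% of the stretch of the path in which the bonds change has an electronic energy at B3LYP-D3(BJ)/def2-SVP in the gas phase of 13.2 kcal/mol above the complex of the two partners, with 2.62 Å for N1-C3 (bond order 0.06), 2.59 Å for N8-C4 (0.06).

Where on the path does the transition state lie? The transition state lies at 47% of the stretch of the path in which the bonds change. How high is it? The calculation gives a barrier that comes to 26.0 kcal/mol above the complex of the two partners, in electronic energy at B3LYP-D3(BJ)/def2-SVP in the gas phase. Beside it stands a barrier that comes to 29.5 kcal/mol above the complex of the two partners, in electronic energy at ωB97M-V/def2-TZVP//B3LYP-D3(BJ)/def2-SVP in the gas phase.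

How far have the bond changes come at that saddle point? Judged by how far the bond changes have come, the transition state is early. Along the path the bonds change in one stage.

Go on to N1-C3 and N8-C4 once more. The point at 50% of the stretch of the path in which the bonds change has an electronic energy at B3LYP-D3(BJ)/def2-SVP in the gas phase of 25.7 kcal/mol above the complex of the two partners, with 2.11 Å for N1-C3 (bond order 0.45), 2.07 Å for N8-C4 (0.44). At 50% of that stretch the path is not yet at its end: the energy there lies 47.0 kcal/mol above the minimum at the product end of the path. The calculation finds a -21.3 kcal/mol reaction energy between the minima at the two ends of the path, in electronic energy at B3LYP-D3(BJ)/def2-SVP in the gas phase.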